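`CC(C)=[C:8]1[O:6][C:1](=O)[C@@H:2]1c1ncco1`

A: C2 carries one hydrogen and an oxazole ring, and it is bonded to the carbonyl carbon C1 and to C8. C8 carries a double bond to a carbon with two methyl groups. O6 joins C8 to C1. The lactone ring of the reactant has four atoms.

B: Write the step out.

A: Drawn out, it is `CC(C)=[C:8]1[O:6][C:1](=O)[C@@H:2]1c1ncco1>>CC(C)=[C:8]=[CH:2]c1ncco1.O=[C:1]=[O:6]`. The step drawn here, read from left to right, is a loss of carbon dioxide from a 4-alkylidene beta-lactone to an allene.

B: Which bonds change?

A: C2-C1 breaks and O6-C8 breaks. C2-C8 rises to a double bond, and C1-O6 rises to a double bond.

B: What did the forecaster make of the structures, blind to any number?

A: The forecaster reasoned that breaking O6-C8 would put positive character on C8, and that this alkene carbon should stabilise it poorly. The forecaster argued that breaking C2-C1 would put negative character on C2, and that the alkene and the oxazole ring should spread that charge. It expected C2-C1 to lengthen ahead of O6-C8.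

B: And the height of the climb, the place of the saddle point, the shape of the path?

A: The forecaster reasoned that breaking two bonds would cost energy, and that the oxazole ring and the stability of carbon dioxide should keep the barrier accessible. The transition state should lie midway along the path. The forecaster concluded that the path would run in one stage.

B: Then to the calculation. What convention do its numbers follow?

A: What follows is electronic energy at B3LYP-D3(BJ)/def2-SVP in the gas phase wherever nothing else is named, with each barrier counted from the minimum at the reactant end of the path, and the bond orders are of Wiberg's kind, in the IAO basis.

B: Where do C2-C1 and O6-C8 stand near the start of the stretch?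

A: 5% into the stretch of the path in which the bonds change, the electronic energy at B3LYP-D3(BJ)/def2-SVP in the gas phase stands at 10.5 kcal/mol above the minimum at the reactant end of the path; C2-C1 is 1.57 Å long (bond order 0.86), O6-C8 is 1.60 Å long (0.84).

B: And C2-C1 and O6-C8 further along?

A: 52% into that stretch the energy stands at 41.7 kcal/mol; C2-C1 is 1.84 Å long (bond order 0.53), O6-C8 is 2.03 Å long (0.33). The point at 52% of that stretch is not the path's end: its energy stands 52.7 kcal/mol above the minimum at the product end of the path. The step has a reaction energy in electronic energy between the minima at the two ends of the path at B3LYP-D3(BJ)/def2-SVP in the gas phase that comes to -11.0 kcal/mol.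

B: Where does the transition state lie?

A: The transition state lies at 57% of the stretch of the path in which the bonds change. The blind forecast that the transition state would be central does not hold: judged by how far the bond changes have come at the transition state, 62% on average (under 40% early, over 60% late), the transition state is late; the per cent of the stretch says where it lies on the way, which is another measure.

B: How high is the barrier?

A: The calculation gives a barrier of 45.9 kcal/mol in electronic energy above the minimum at the reactant end of the path at ωB97M-V/def2-TZVP//B3LYP-D3(BJ)/def2-SVP in the gas phase. The path itself carries a barrier of 42.3 kcal/mol in electronic energy above the minimum at the reactant end of the path at B3LYP-D3(BJ)/def2-SVP in the gas phase. The blind forecast of 32.0 kcal/mol for the barrier in electronic energy above the minimum at the reactant end of the path at B3LYP-D3(BJ)/def2-SVP in the gas phase came out 10.3 kcal/mol too low.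

B: Do C2-C1 and O6-C8 change together or one after the other?

A: O6-C8 is half changed at 43% of the stretch of the path in which the bonds change, and C2-C1 is half changed at 57% of that stretch. The blind forecast that C2-C1 would change before O6-C8 along the path has the numbers leaning against it: they put O6-C8 ahead, though not by enough on every measure for a firm call.

B: And the shape of the path?

A: The forecast that the path would run in one stage holds: the path runs in one stage.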